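What sits around the reacting atoms can be read straight from `O=c1o[cH:3][c:9](C(F)(F)F)[cH:8][cH:7]1.c1ccc([C:4]#[CH:5])nc1>>O=C1O[C@@H:3]2[C:9](C(F)(F)F)=[CH:8][C@H:7]1[CH:5]=[C:4]2c1ccccn1`. As drawn, from left to right, this step is a Diels-Alder reaction of a 2-pyrone with an alkyne.

The pyrone `O=c1[cH:7][cH:8][c:9](C(F)(F)F)[cH:3]o1` is a six-membered ring that holds one oxygen and a lactone carbonyl. Its reacting carbons are C3 and C7. C3 carries one hydrogen and is bonded to the ring oxygen on one side and to C9 on the other. C7 also carries one hydrogen, and it is bonded to the carbonyl carbon and to C8. The trifluoromethyl group stands on C9, directly beside C3. C8 carries a hydrogen and lies between C9 and C7, so the four carbons C3, C9, C8 and C7 make one unbroken chain inside the ring. The alkyne `[CH:5]#[C:4]c1ccccn1` has a pyridine ring on C4, attached through the pyridine carbon next to the nitrogen. C5 is the terminal carbon and carries a hydrogen.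

Two bonds form: C3-C4 and C7-C5. C3, the carbon beside the ring oxygen, takes the pyridine-bearing C4, and C7, the carbon beside the carbonyl, takes the hydrogen-bearing C5. With the pyrone drawn in alternating single and double bonds, the double bonds lie between C9 and C3 and between C7 and C8. C9-C3 drops to a single bond, and so does C7-C8. C8-C9 rises to a double bond. C5-C4 drops from a triple to a double bond.

The product has a new six-membered carbon ring, with C3 and C7 as bridgeheads spanned by the intact lactone link. It has two double bonds, one carrying the trifluoromethyl group and the other the pyridine ring.

Both barriers count from the separated molecules, at B3LYP-D3(BJ)/def2-SVP, with geometries and harmonic frequencies of that level, as ideal gases at 298.15 K and 1 atm each; in this class two molecules meet at the saddle point. From electronic to Gibbs free energy a barrier adds three changes: zero-point energy, thermal enthalpy, and entropy times minus the temperature. In electronic energy 14.1 kcal/mol, in free energy 27.9 kcal/mol: this reaction's correction comes to +13.8 kcal/mol. The entropy term alone comes to +13.4 kcal/mol: at the saddle point two molecules move as one unit, and free motion has turned into vibration. 157 reactions counted for the class: a median correction of +13.5 kcal/mol, four in five between +12.4 kcal/mol and +14.8 kcal/mol; here it lies inside that range. Adding 13.5 kcal/mol to the electronic barrier of each of these reactions gave the one in free energy to within 1.3 kcal/mol in at least four cases in five: the margin to keep. For this reaction the sum is 27.6 kcal/mol, the computed barrier 27.9 kcal/mol: a gap of 0.3 kcal/mol, inside the margin.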